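Take the bonds that have to be made and broken in `C[N:3]([CH2:8][CH:7]=[CH2:4])[C:5](C#N)=[CH2:1]>>C/[N:3]=[C:5](\C#N)[CH2:1][CH2:4][CH:7]=[CH2:8]`: C1-C4 forms and N3-C8 breaks. How are those two bonds related in the drawing? Walk along the left side and you can see it. Start at the nitrogen. N3 carries three carbon substituents: a methyl group, the allyl carbon C8, and C5. C5 bears the cyano group and is double-bonded to the methylene end C1. From C8 the allyl chain runs to C7, and C7 is double-bonded to the methylene end C4. So you can trace one unbroken chain of six atoms, C1, C5, N3, C8, C7, C4, with a methylene carbon at each terminus and the bond that breaks in its middle. What happens to the four other links of that chain? C5-N3 rises to a double bond. C8-C7 rises to a double bond. C1-C5 drops to a single bond. C7-C4 drops to a single bond. Now read the right side. N3 still bears its methyl group and is double-bonded to C5. C5 still bears the cyano group. C1 and C4 are two methylene groups bonded to each other, and C7 and C8 make up a fresh terminal double bond. So what has become of the allyl chain? It was bound to N3 through C8 and is now bound to C1 through C4. At the transition state the six reacting atoms form a ring, and in the calculation that ring is a boat. How high is the barrier for this reorganisation?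

No structure was relaxed in a solvent: each number there rests on single points at the gas-phase geometries and is set against the gas phase; energies are electronic, at B3LYP-D3(BJ)/def2-SVP, the barrier counted from the minimum at the reactant end of the path; 0.5 kcal/mol or less counts as about the same. For this rearrangement the calculation finds a barrier of 35.0 kcal/mol in the gas phase. For acetonitrile, the conductor-like model lowers the barrier by 0.4 kcal/mol; SMD lowers it by 0.7 kcal/mol: the first counts as about the same as in the gas phase. For toluene, the conductor-like model lowers the barrier by 0.2 kcal/mol; SMD lowers it by 0.4 kcal/mol: both count as about the same as in the gas phase. Between the two solvents in the conductor-like model the barrier differs by 0.2 kcal/mol, which counts as about the same. By charge is meant the IAO charge. The labelled atoms are the methylene ends C1 and C4, the cyano-bearing carbon C5, the nitrogen N3 and the allyl carbons C7 and C8; at them C1-C4 forms, N3-C8 breaks, C5-N3 and C8-C7 rise to double bonds, and C1-C5 and C7-C4 drop to single bonds. At the transition state the labelled atoms bear about as much charge, signs aside, as at the reactant end of the path. Take 100 steps computed alike whose labelled atoms bear about as much charge, signs aside, at the transition state: acetonitrile in the conductor-like model lowers the barrier in 54 of them, leaves it about the same in 33 and raises it in 13; this step is among the 33 with about the same barrier; in SMD acetonitrile lowers this step's barrier.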